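`CCC(=O)c1cccc[c:8]1[O:9]/[C:7](C)=[N:2]/C>>CCC(=O)c1cccc[c:8]1[N:2](C)[C:7](C)=[O:9]`

`C/[N:2]=[C:7](\C)[O:9][c:8]1ccccc1C(F)F>>C[N:2]([C:7](C)=[O:9])[c:8]1ccccc1C(F)F`

The two reactions shown share their class: either one, taken from left to right as drawn, is a Chapman rearrangement.

The single change between the two structures is one group on the benzene ring: the propanoyl member carries a propanoyl group there, joined through its carbonyl carbon, and the difluoromethyl member carries a difluoromethyl group, joined through the carbon that bears the two fluorines. On the left-hand side of each reaction, ring carbon C8 holds oxygen O9. O9 links the ring to C7, and C7 carries a methyl group and a double bond to N2, which has a methyl group of its own. On the right-hand side of each reaction stands a tertiary amide: N2 sits on the ring at C8, and C7 is the carbonyl carbon of an acetyl group on N2, with O9 as its oxygen. Reading across, C8-N2 forms and C8-O9 breaks. O9-C7 rises to a double bond and C7-N2 drops to a single bond. The changed group stands on none of the atoms whose bonds change. It is attached to the ring carbon next to C8, on both sides of each reaction: on the left-hand side that places it beside the ring position holding O9, on the right-hand side beside the ring position holding N2.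

Both reaction energies are defined alike: the difference between the reactant and the product, each at its lowest located minimum, with the left-hand side subtracted; structures are not part of the comparison: reactants and products are the gas-phase ones in both media; what is compared throughout is the electronic reaction energy at B3LYP-D3(BJ)/def2-SVP; two reaction energies within 1.0 kcal/mol of each other are too close to call; otherwise the more negative one is named as the lower.

In the gas phase the propanoyl member shows a reaction energy of -19.5 kcal/mol, the difluoromethyl member one of -20.6 kcal/mol, so that the difluoromethyl member lies 1.1 kcal/mol lower.

In a conductor-like polarizable continuum model of toluene the reaction energy of the propanoyl member is -20.2 kcal/mol and that of the difluoromethyl member -21.8 kcal/mol: the difluoromethyl member is lower in reaction energy by 1.6 kcal/mol.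

The difference, the difluoromethyl member's reaction energy less the propanoyl member's, is what a formal exchange would cost or give: the difluoromethyl member's reaction forwards together with the propanoyl member's backwards.

On going from the gas phase to the conductor-like model of toluene the reaction energy of the propanoyl member shifts by -0.7 kcal/mol, the one of the difluoromethyl member by -1.2 kcal/mol; the difference was -1.1 kcal/mol and becomes -1.6 kcal/mol: a change of 0.5 kcal/mol.

The count for this class covers 178 pairs built from 132 reactions: by size, reaction energies shift by 0.7 kcal/mol in the median and differences change by 0.2 kcal/mol; eight in ten differences change by no more than 0.5 kcal/mol; a lower member is named in the gas phase in 67 pairs; in the conductor-like model of toluene that member stays lower in 53, gives way in none, and the call is too close in 14; this pair is part of that count.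

Looking ahead to the next pair of this class, take the difference as it stands in the gas phase and use that value in the conductor-like model of toluene: eight pairs out of ten stay within 0.5 kcal/mol; in 53 of the 67 ranked pairs the lower member stays the same; single reaction energies are shifted at least twice as much, 0.7 kcal/mol against 0.2 kcal/mol in the median; the 0.5 kcal/mol reflects how the differences scatter, not how accurate the continuum model is.

This pair: a change of 0.5 kcal/mol in the difference, within the 0.5 kcal/mol that covers eight pairs in ten; the difluoromethyl member stays the lower member, in the gas phase and in the conductor-like model of toluene.

How often such an estimate holds was counted on some computed cases of the class; for further cases it may hold less often.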